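Let us begin with the two bonds that the drawing asks of us in `CC(C)[C:4](=O)[C@:5]1(C)[CH:9]=[CH:7][CH:1]=[CH:6]1>>CC(C)[C:4](=O)[C@H:9]1[C:5](C)=[CH:6][CH:1]=[CH:7]1`: C4-C9 forms and C4-C5 breaks. C4 carries the carbonyl oxygen and the isopropyl group, and it moves from C5, the ring carbon with the methyl group, to C9, its ring neighbour. We count five atoms in the ring, and its double bonds have to shift as well. C5-C6 rises to a double bond and C7-C1 rises to a double bond. Meanwhile C9-C7 drops to a single bond and C1-C6 drops to a single bond. C9 keeps its hydrogen and C5 keeps its methyl group. The step drawn here, read from left to right, is a [1,5]-sigmatropic shift of an acyl group around a cyclopentadiene ring.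

Now we put our questions on the board. How high is the saddle point above the reactant? Does the product lie below the reactant or above it? And what do these numbers come to at each level we have? We optimise the saddle point and the minima on both sides at B3LYP-D3(BJ)/def2-SVP, and each further level is a single point on those geometries. The level is B3LYP-D3(BJ)/def2-SVP in the gas phase and the energies are given in electronic energy, unless something else is named; a barrier is counted from the reactant at its lowest located minimum.

For the passage of C4 from C5 to C9, the calculation gives an 18.4 kcal/mol barrier in electronic energy above the reactant at its lowest located minimum at B3LYP-D3(BJ)/def2-SVP in the gas phase. For the step as a whole, we write down a -2.7 kcal/mol reaction energy in electronic energy between the separate, relaxed molecules of the two sides at B3LYP-D3(BJ)/def2-SVP in the gas phase.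

Now we keep those geometries and turn to the single points. We take ωB97M-V/def2-TZVP next, and the board carries a 21.1 kcal/mol barrier in electronic energy above the reactant at its lowest located minimum at ωB97M-V/def2-TZVP//B3LYP-D3(BJ)/def2-SVP in the gas phase. Beside it we write a -2.0 kcal/mol reaction energy in electronic energy between the separate, relaxed molecules of the two sides at ωB97M-V/def2-TZVP//B3LYP-D3(BJ)/def2-SVP in the gas phase. Going from B3LYP-D3(BJ)/def2-SVP to ωB97M-V/def2-TZVP//B3LYP-D3(BJ)/def2-SVP, in electronic energy in the gas phase, raises the barrier, counted from the reactant at its lowest located minimum, by 2.7 kcal/mol.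

Our third level is ωB97X-D/6-311+G(d,p), on the same structures. Here we note a 20.8 kcal/mol barrier in electronic energy above the reactant at its lowest located minimum at ωB97X-D/6-311+G(d,p)//B3LYP-D3(BJ)/def2-SVP in the gas phase. For the two sides of the arrow, we have a -2.8 kcal/mol reaction energy in electronic energy between the separate, relaxed molecules of the two sides at ωB97X-D/6-311+G(d,p)//B3LYP-D3(BJ)/def2-SVP in the gas phase. Going from B3LYP-D3(BJ)/def2-SVP to ωB97X-D/6-311+G(d,p)//B3LYP-D3(BJ)/def2-SVP, in electronic energy in the gas phase, raises the barrier, counted from the reactant at its lowest located minimum, by 2.5 kcal/mol.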